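Can you walk me through this reaction, from the structures onward: `O=c1o[cH:4][cH:3][cH:7][cH:6]1.C[C:2](Cl)=[CH2:1]>>C[C@:2]1(Cl)[C@@H:6]2C(=O)O[C@@H:4]([CH:3]=[CH:7]2)[CH2:1]1`?

Two bonds have to be made, C6-C2 and C4-C1, and those are the new links between the two partners. The drawing also shifts other bonds. C2-C1 drops to a single bond. C3-C4 drops to a single bond. C6-C7 drops to a single bond. C7-C3 rises to a double bond.

Now let us place those atoms. The ring partner has six ring atoms. Walk round it from the carbonyl carbon: next comes C6, then C7, then C3, then C4, then the ring oxygen, and then the carbonyl carbon again. So C6 stands beside the carbonyl carbon, and C4 stands beside the ring oxygen. In the other partner, C2 carries the chlorine and the methyl group, and C1 is the methylene end. The chlorine and the methyl group stay on C2 in the drawn product, and the hydrogens on C3, C4, C6 and C7 stay where they are. The product joins C6 to C2 and C4 to C1, so C1 and C2 form a new bridge between C4 and C6. The carbonyl carbon with the ring oxygen forms a second bridge between those atoms, and C3 with C7 forms another.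

As drawn, from left to right, this step is a Diels-Alder reaction of a 2-pyrone with an alkene.

Two conventions come next, and they hold for everything below: the level is B3LYP-D3(BJ)/def2-SVP in the gas phase, the energies are given in electronic energy and a barrier is counted from the complex of the two partners, unless something else is named. Along with that, bond orders are Wiberg bond orders in the IAO basis and charges are IAO charges.

Take the pairs C6 and C2, C4 and C1 on the computed path: the point at 4% of the stretch of the path in which the bonds change has an electronic energy at B3LYP-D3(BJ)/def2-SVP in the gas phase of 12.4 kcal/mol above the complex of the two partners, with 2.78 Å for C6-C2 (bond order 0.04), 2.49 Å for C4-C1 (0.08).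

Where does the transition state lie? The transition state comes at 42% of the stretch of the path in which the bonds change.

How high is the energy there? The calculation gives a barrier of 25.6 kcal/mol at B3LYP-D3(BJ)/def2-SVP in the gas phase, in electronic energy, above the complex of the two partners. Right beside it stands a barrier of 28.6 kcal/mol at ωB97M-V/def2-TZVP//B3LYP-D3(BJ)/def2-SVP in the gas phase, in electronic energy, above the complex of the two partners.

How far have the bond changes come at that transition state? Judged by how far the bond changes have come, the transition state is early. The path has a single stage.

Look again at C6-C2 and C4-C1 on the computed path: the point at 50% of the stretch of the path in which the bonds change has an electronic energy at B3LYP-D3(BJ)/def2-SVP in the gas phase of 24.4 kcal/mol above the complex of the two partners, with 2.35 Å for C6-C2 (bond order 0.39), 1.94 Å for C4-C1 (0.61).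

Next, the path goes on beyond the point at 50% of that stretch: the energy there is still 42.4 kcal/mol above the minimum at the product end of the path.

For the step as drawn, the calculation finds a -18.0 kcal/mol reaction energy at B3LYP-D3(BJ)/def2-SVP in the gas phase, in electronic energy, between the minima at the two ends of the path.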